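In `[H]/[N:6]=[C:5](\C)C(=C)[CH:1](N)[NH2:9]` the carbon C1 carries a hydrogen, H1, and two amino groups, one of which is N9 with the hydrogen H9. C1 is joined to a central carbon that bears a terminal methylene group, and that same carbon is joined to C5. C5 is the carbon of an imine: it is doubly bonded to N6, which has one hydrogen, and it also holds a methyl group. The product `[H]/[N:9]=[C:1](\N)C(=C)[CH:5](C)[NH2:6]` has the same skeleton with the roles of the two ends exchanged. C5-H1 forms and N6-H9 forms. C1-H1 breaks and N9-H9 breaks. C1-N9 rises to a double bond, and C5-N6 drops to a single bond. Two hydrogens are thus handed from the aminal end to the imine end, one from carbon to carbon and one from nitrogen to nitrogen, while the methylene group and the second amino group on C1 are drawn unchanged. At the saddle point the reacting atoms form a ring of six atoms: C1, H1, C5, N6, H9 and N9.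

How high is the barrier for moving both hydrogens in the same step, and how does that number depend on the level that evaluates it? The saddle point and the minima on both sides were optimised at one level, and every other level is a single point on those structures. For the energies, the level is B3LYP-D3(BJ)/def2-SVP in the gas phase and the energies are given in electronic energy, unless something else is named; a barrier is counted from the minimum at the reactant end of the path. According to the calculation, the barrier in electronic energy above the minimum at the reactant end of the path in the gas phase, always with the saddle point and the minima on both sides as optimised at B3LYP-D3(BJ)/def2-SVP, comes to 54.6 kcal/mol at B3LYP-D3(BJ)/def2-SVP, 56.4 kcal/mol at B3LYP/def2-SVP, 63.9 kcal/mol at M06-2X/def2-TZVP and 63.3 kcal/mol at ωB97M-V/def2-TZVP.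

What does the exchange of the two ends amount to in energy? The geometry's own level yields a reaction energy in electronic energy between the minima at the two ends of the path at B3LYP-D3(BJ)/def2-SVP in the gas phase that comes to -7.4 kcal/mol. With the dispersion term left out, the result is a reaction energy in electronic energy between the minima at the two ends of the path at B3LYP/def2-SVP//B3LYP-D3(BJ)/def2-SVP in the gas phase that comes to -7.4 kcal/mol. The next level in the series has a reaction energy in electronic energy between the minima at the two ends of the path at M06-2X/def2-TZVP//B3LYP-D3(BJ)/def2-SVP in the gas phase that comes to -6.6 kcal/mol. The fourth level returns a reaction energy in electronic energy between the minima at the two ends of the path at ωB97M-V/def2-TZVP//B3LYP-D3(BJ)/def2-SVP in the gas phase that comes to -6.4 kcal/mol.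

What remains is the distance of each barrier from that of the geometry's own level. As for dispersion, at B3LYP-D3(BJ)/def2-SVP, in electronic energy, the D3(BJ) dispersion term lowers the barrier, counted from the minimum at the reactant end of the path, by 1.8 kcal/mol. Going from B3LYP-D3(BJ)/def2-SVP to M06-2X/def2-TZVP//B3LYP-D3(BJ)/def2-SVP, in electronic energy in the gas phase, raises the barrier, counted from the minimum at the reactant end of the path, by 9.3 kcal/mol. Going from B3LYP-D3(BJ)/def2-SVP to ωB97M-V/def2-TZVP//B3LYP-D3(BJ)/def2-SVP, in electronic energy in the gas phase, raises the barrier, counted from the minimum at the reactant end of the path, by 8.7 kcal/mol.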